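`[H]/N=[C:4](\[C:6]#N)[NH:8][C:1](=O)O`

What barrier does this one-molecule step have at two kinds of calculation, where does it stand among the steps that change the same kinds of bonds, and what does that allow for a next step of the kind? The reactant is a carbamic acid: C4 bears an imine nitrogen with its hydrogen, the cyano group through C6, and the nitrogen N8, while N8 bears one hydrogen and the carboxyl group through C1, which holds a carbonyl oxygen and a hydroxyl group: `[H]/N=[C:4](\[C:6]#N)[NH:8][C:1](=O)O>>N#[C:6][C:1](=O)O.N=[C:4]=[NH:8]`. The bonds that change in this step: a carbon-carbon bond forms, a carbon-carbon bond breaks, a carbon-nitrogen bond breaks and a carbon-nitrogen single bond becomes a double bond; the members of its class, steps that start from one molecule, drawn from two public data sets and recomputed here, share this pattern. Membership goes by the changing bonds and by which of them share an atom, not by what else the molecule bears; the largest member has 10 non-hydrogen atoms. One molecule gives two here. C4-C6 breaks, which takes the cyano group off C4, and N8-C1 breaks, which takes the carboxyl group off N8. The new bond C1-C6 joins the carboxyl carbon to the cyano carbon, and N8-C4 rises to a double bond. At the saddle point C1, C6, C4 and N8 form a ring of four atoms. The products are cyanoformic acid, `N#[C:6][C:1](=O)O`, where C1 now bears C6, and the carbodiimide `N=[C:4]=[NH:8]`, where C4 bears two nitrogens alone, with a double bond to each. Both barriers are electronic energies in the gas phase, counted from the minimum at the reactant end of the path, on geometries from B3LYP-D3(BJ)/def2-SVP. 81.4 kcal/mol at B3LYP-D3(BJ)/def2-SVP, 80.4 kcal/mol at ωB97M-V/def2-TZVP: this step's barrier moves by -1.0 kcal/mol between the two. That move has a median of +2.0 kcal/mol in its class (162 steps computed alike) and runs from -2.4 kcal/mol to +4.5 kcal/mol in eight of ten: this step lies inside that span. The class moves by +2.0 kcal/mol in the median, by less than its allowance; on a single step the median may help or not; for a next step of this class computed alike, add the class's median to its barrier at B3LYP-D3(BJ)/def2-SVP and allow 4.4 kcal/mol either way for the barrier at ωB97M-V/def2-TZVP: in the class itself that held for eight of ten or more of the steps. This step's own barriers, 81.4 kcal/mol at B3LYP-D3(BJ)/def2-SVP and 80.4 kcal/mol at ωB97M-V/def2-TZVP, differ by 1.0 kcal/mol; the sum with the median, 83.4 kcal/mol, is 3.0 kcal/mol off, within the allowance; here the barrier at B3LYP-D3(BJ)/def2-SVP taken as it is lies nearer than the sum. This step is one of the 162 steps counted.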